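The bonds to make in `CC(=O)/[CH:4]=[N+:1](\C)[CH2-:9].C[CH:5]=[CH2:7]>>CC(=O)[C@H:4]1[N:1](C)[CH2:9][C@H:5](C)[CH2:7]1` are C4-C7 and C9-C5, and no bond is drawn as breaking. C4 and C9 are the two ends of the dipole `[CH2-:9]/[N+:1](C)=[CH:4]/[C:3](C)=O`: N1 bears the formal plus charge, C9 the formal minus charge, and C4, joined to N1 by a double bond, carries the carbonyl group. The alkene `[CH2:7]=[CH:5]C` has a methyl group on C5. In `C/[N+:1]([CH2-:9])=[CH:4]\[C:3](C)=O.COC(=O)O[CH:5]=[CH2:7]>>COC(=O)O[C@H:5]1[CH2:9][N:1](C)[C@H:4]([C:3](C)=O)[CH2:7]1` the dipole is unchanged, and the alkene `[CH2:7]=[CH:5]OC(=O)OC` has the methoxycarbonyloxy group in that position. The change therefore sits directly on C5, an atom of the new bond C9-C5, and C7, the other alkene carbon, is its neighbour.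

What does this one swap do to the barrier? How long is C9-C5 at each transition state, on the carbon that carries the group? How long is C4-C7, one atom away from it? What charge sits on C5, and where does the step end?

Here the level is ωB97M-V/def2-TZVP//B3LYP-D3(BJ)/def2-SVP in the gas phase, energies are told in electronic energy and a barrier is measured from the separated molecules, save where something else is named. In the calculation, from the methyl member to the methoxycarbonyloxy member the barrier in electronic energy above the separated molecules at ωB97M-V/def2-TZVP//B3LYP-D3(BJ)/def2-SVP in the gas phase goes down by 1.3 kcal/mol, from 5.0 kcal/mol to 3.7 kcal/mol.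

Now the two transition states. By bond order is meant the Wiberg bond order in the IAO basis, by charge the IAO charge, at B3LYP-D3(BJ)/def2-SVP. On the position of the saddle point along the path, the transition state is early in both members.

The group stands on C5. The bond to look at next is C9-C5. The optimised structures have C4-C7 at 2.45 Å and C9-C5 at 2.27 Å at the transition state of the methyl member, against C4-C7 at 2.41 Å and C9-C5 at 2.26 Å at the transition state of the methoxycarbonyloxy member. The two members are about the same in the C9-C5 distance, the charge on C4, the charge on C9 and the charge on C7, all at the transition state. At the other new bond, C4-C7 at the transition state of the methoxycarbonyloxy member, 2.41 Å, is shorter than that bond at the transition state of the methyl member, 2.45 Å. Within each member the two distances can also be set side by side: C9-C5 at the transition state of the methyl member, 2.27 Å, is shorter than C4-C7, 2.45 Å, and C9-C5 at the transition state of the methoxycarbonyloxy member, 2.26 Å, is shorter than C4-C7, 2.41 Å.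

Back on C5 itself, the carbon that carries the group, the charge on C5 at the transition state of the methoxycarbonyloxy member, 0.01 e, is more positive than that at the transition state of the methyl member, -0.15 e.

The step ends in `CC(=O)[C@@H]1C[C@@H](C)CN1C` for the methyl member and in `COC(=O)O[C@@H]1C[C@@H](C(C)=O)N(C)C1` for the methoxycarbonyloxy member. Each product has a five-membered ring holding one nitrogen. For these two end points, the reaction energy in electronic energy between the separate, relaxed molecules of the two sides at ωB97M-V/def2-TZVP//B3LYP-D3(BJ)/def2-SVP in the gas phase for the methoxycarbonyloxy member, -61.9 kcal/mol, is lower than that for the methyl member, -60.8 kcal/mol.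

A second pair of barriers stands beside the first: the barrier in electronic energy above the separated molecules at B3LYP-D3(BJ)/def2-SVP in the gas phase for the methoxycarbonyloxy member, 0.3 kcal/mol, is lower than that for the methyl member, 1.8 kcal/mol.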